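`C[CH:5]=[N+:6]=[N-:3].Fc1cc(F)cc(C[C:2]#[CH:8])c1>>C[C@@H:5]1[N:6]=[N:3][CH:8]=[C:2]1Cc1cc(F)cc(F)c1`

`C[CH:5]=[N+:6]=[N-:3].CN(C)C(=O)C[C:2]#[CH:8]>>CN(C)C(=O)C[C:2]1=[CH:8][N:3]=[N:6][C@H:5]1C`

The pair shown is made of two reactions of a single class: from left to right as drawn, a 1,3-dipolar cycloaddition of a diazo compound to an alkyne each time.

One group is swapped between these two reactions: the 3,5-difluorophenyl member carries a 3,5-difluorophenyl group where the dimethylcarbamoyl member carries a dimethylcarbamoyl group. On the left-hand side of each reaction stand two molecules. The diazo compound is the same in both: C5 bears a methyl group and a hydrogen and is double-bonded to N6, which is double-bonded to N3, with a positive formal charge on N6 and a negative one on N3. Its partner is a terminal alkyne, with C2 triple-bonded to C8; C8 bears a hydrogen and C2 bears a methylene carbon, and the swapped group hangs on that methylene. On the right-hand side of each reaction stands one molecule, built on a ring of five atoms: C5, N6, N3, C8 and C2. The new bonds are C5-C2 and N3-C8. C5-N6 drops to a single bond, and C2-C8, triple on the left-hand side, is a double bond on the right-hand side. The formal charges on N6 and N3 are gone. The swapped group sits further off from the atoms whose bonds change, on both sides of the reaction: one methylene carbon separates it from C2. That methylene is joined to the alkyne on the left-hand side and to the ring on the right-hand side. The dimethylcarbamoyl member's group is attached to it through the carbonyl carbon, the 3,5-difluorophenyl member's group through a ring carbon.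

Lower means further towards the negative; at 1.0 kcal/mol or less apart, two reaction energies are too close to call; a reaction energy is, for both members, the difference between the separate, relaxed molecules of the two sides, left-hand side subtracted from right-hand side; the structures of reactants and products were optimised once, at B3LYP-D3(BJ)/def2-SVP, and both levels use them; neither the kind of energy nor the medium changes: each number is an electronic reaction energy in the gas phase.

The 3,5-difluorophenyl member's reaction energy at B3LYP-D3(BJ)/def2-SVP amounts to -56.7 kcal/mol, the dimethylcarbamoyl member's to -58.4 kcal/mol, so that the dimethylcarbamoyl member lies 1.7 kcal/mol lower.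

For the reaction energy at B3LYP-D3(BJ)/def2-TZVP the calculation returns -51.9 kcal/mol for the 3,5-difluorophenyl member and -52.7 kcal/mol for the dimethylcarbamoyl member; the two differ by 0.8 kcal/mol: too close to call.

Run the dimethylcarbamoyl member's reaction forwards and the 3,5-difluorophenyl member's backwards, on paper: the energy of that exchange is the dimethylcarbamoyl member's reaction energy less the 3,5-difluorophenyl member's.

Putting B3LYP-D3(BJ)/def2-TZVP in place of B3LYP-D3(BJ)/def2-SVP shifts the 3,5-difluorophenyl member's reaction energy by +4.8 kcal/mol and the dimethylcarbamoyl member's by +5.7 kcal/mol; the difference reads -1.7 kcal/mol at B3LYP-D3(BJ)/def2-SVP and -0.8 kcal/mol at B3LYP-D3(BJ)/def2-TZVP and so changes by 0.9 kcal/mol.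

From 315 reactions of this class 329 pairs were formed and counted: a pair's difference changes by a median of 0.6 kcal/mol, against 5.2 kcal/mol for a reaction energy alone, both as sizes; in eight pairs out of ten the change is 1.2 kcal/mol or less; a lower member can be named at B3LYP-D3(BJ)/def2-SVP in 261 pairs: at B3LYP-D3(BJ)/def2-TZVP the same member is lower in 228, the other in 3, and the call is too close in 30; that count includes this pair.

Given a further pair from this class, the difference at B3LYP-D3(BJ)/def2-SVP is kept as the estimate at B3LYP-D3(BJ)/def2-TZVP, with 1.2 kcal/mol either way covering eight cases out of ten; the lower member stays the lower in 228 of 261 pairs that can be ranked; one reaction energy alone shifts by 5.2 kcal/mol in the median, at least double the 0.6 kcal/mol of a difference; the accuracy of either level is not what these counts test.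

Carried over unchanged, this pair's difference would be off by 0.9 kcal/mol, within the 1.2 kcal/mol allowed; and a ranking is possible at B3LYP-D3(BJ)/def2-SVP (the dimethylcarbamoyl member lower) but not at B3LYP-D3(BJ)/def2-TZVP.

How often such an estimate holds was counted on some computed cases of the class; for further cases it may hold less often.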